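The question is where the transition state of the step `N#CC[C:7]#[N+:2][S-:8].C[C:9](c1cccnc1)=[CH2:1]>>C[C@:9]1(c2cccnc2)[C:7](CC#N)=[N:2][S:8][CH2:1]1` lies on its path.

Two bonds have to be made, C7-C9 and S8-C1, and no bond has to be broken outright. C7-N2 drops from a triple to a double bond, and C9-C1 drops to a single bond. The step drawn here, read from left to right, is a 1,3-dipolar cycloaddition of a nitrile sulfide to an alkene.

The structures show where these changes sit. In `N#CC[C:7]#[N+:2][S-:8]` a chain of three atoms runs from C7 through N2 to S8, with N2 formally positive and S8 formally negative, and C7 bears the cyanomethyl group. In `C[C:9](c1cccnc1)=[CH2:1]` the double bond joins C9 to the methylene end C1, and C9 carries a methyl group and a pyridine ring. Each new bond ties one end of the chain to one end of the double bond: C7 goes to C9, and S8 goes to C1. The product `C[C@:9]1(c2cccnc2)[C:7](CC#N)=[N:2][S:8][CH2:1]1` holds a five-membered ring of one sulfur, one nitrogen and three carbons. Read across the arrow, C7 keeps N2 and its cyanomethyl group and gains C9. S8 keeps N2 and gains C1. C9 keeps its methyl group, its pyridine ring and C1, and gains C7, which gives it four carbon neighbours. All four changing bonds belong to the new ring, while the cyano group and the pyridine ring stay outside it.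

Several things are open. Where along the stretch in which the bonds change does the transition state lie? How high is it? How far have the two new bonds come there, and do C7-C9 and S8-C1 change together or one after the other?

The level is B3LYP-D3(BJ)/def2-SVP in the gas phase and the energies are given in electronic energy, unless something else is named; a barrier is counted from the complex of the two partners. The bond orders are of Wiberg's kind, in the IAO basis and the charges are IAO charges.

Now the path, read from the reactant end. The place of the saddle point comes first: the transition state comes at 38% of the stretch of the path in which the bonds change. Judged by how far the bond changes have come, the transition state is early. The atoms to look at there are the two pairs that are to be joined, C7 with C9 and S8 with C1: at 38% of the stretch of the path in which the bonds change the electronic energy at B3LYP-D3(BJ)/def2-SVP in the gas phase is 13.2 kcal/mol above the complex of the two partners, with C7-C9 at 2.29 Å (bond order 0.26), S8-C1 at 2.64 Å (0.30).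

How high is this saddle point? The climb comes out as a barrier in electronic energy above the complex of the two partners at B3LYP-D3(BJ)/def2-SVP in the gas phase that comes to 13.2 kcal/mol. Beside it stands a barrier in electronic energy above the complex of the two partners at ωB97M-V/def2-TZVP//B3LYP-D3(BJ)/def2-SVP in the gas phase that comes to 15.6 kcal/mol.

Which of the two new bonds has come further at this point? At the transition state, S8-C1 and C7-C9 are about equally far along. And what does each bond do over the whole stretch? C7-C9 is half changed at 53% of the stretch of the path in which the bonds change. S8-C1 is half changed at 51% of that stretch. Along the path the bonds change in one stage.

Past the saddle point, the same two pairs of atoms remain the ones to watch. Then, at 98% of the stretch of the path in which the bonds change the electronic energy at B3LYP-D3(BJ)/def2-SVP in the gas phase is 23.0 kcal/mol below the complex of the two partners, with C7-C9 at 1.60 Å (bond order 0.91), S8-C1 at 2.08 Å (0.90). At 98% of that stretch the path is not yet at its end: the energy there lies 11.4 kcal/mol above the minimum at the product end of the path. The calculation finds a reaction energy of -34.4 kcal/mol in electronic energy between the minima at the two ends of the path at B3LYP-D3(BJ)/def2-SVP in the gas phase. This step's reaction energy is better taken from ωB97M-V/def2-TZVP, which on the same geometries gives -45.5 kcal/mol.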